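What sits on the reacting atoms, read straight off the drawing: `[BH3-:3][NH3+:1].C1C[C:6](=[O:5])CCO1>>[BH2:3][NH2:1].C1C[CH:6]([OH:5])CCO1`. As drawn, from left to right, this step is a transfer of two hydrogens from an amine borane to a carbonyl group.

Six named atoms take part: N1, B3 and H3, H1 on the amine borane, and O5 and C6 on the ketone. The amine borane carries nothing but hydrogens: three on N1, three on B3, and no carbon group on either atom. It is drawn with a plus charge on N1 and a minus charge on B3, and these two atoms are joined by a single bond. H1 is one of the three hydrogens on N1, and H3 is one of the three on B3. The other two hydrogens on each atom stay where they are, as drawn.

The other partner is a ketone built into a six-membered ring of five carbons and one oxygen. The carbonyl carbon C6 bears the doubly bonded O5 and two ring methylene groups, one on each side. Neither methylene group carries a substituent. Each is bonded to a second methylene group, and that pair is linked through the ring oxygen, which stands opposite C6. This ring oxygen has no label and keeps both of its carbon neighbours, as drawn.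

Now the bonds. Two bonds form, H1-O5 and H3-C6, and two break, H1-N1 and B3-H3. So H1 moves from N1 to O5, and H3 moves from B3 to C6. The two hydrogens end up on different atoms of the old carbonyl group, one on the oxygen and one on the carbon. C6-O5 drops to a single bond.

On the right, C6 bears the former H3, O5 and its two methylene neighbours, and O5 bears the former H1. The ketone has become a secondary alcohol, and its ring is drawn unchanged. The other product has two hydrogens on B3 and two on N1, and the formal charges on these atoms are gone from the drawing.

Counted from the complex of the two partners, the energies are electronic, at B3LYP-D3(BJ)/def2-SVP in the gas phase; how far a bond has come is measured by the share made of its change in Wiberg bond order from end to end of the path. This step's barrier is 13.0 kcal/mol and its reaction energy -14.0 kcal/mol. The saddle point has H1-O5 at 1.31 Å (bond order 0.34), H3-C6 at 1.42 Å (bond order 0.39), H1-N1 at 1.18 Å (bond order 0.56) and B3-H3 at 1.35 Å (bond order 0.54). On the mean the four forming and breaking bonds have come 38% of their way at the saddle point; the 97 steps of its class computed alike show a median of 38%, eight of ten between 35% and 41%: this step lies inside that span. Halved at the median of their reaction energies, -15.3 kcal/mol, these steps show a median of 38% at the saddle points of the more downhill half and of 39% in the other half: within a point of each other: in this class the two halves do not part; this step is of the less downhill half. The 87 classes computed alike, cut in three by their median reaction energies: in the most downhill third (-107.9 kcal/mol to -31.5 kcal/mol) the classes' saddle points lie at a median of 27%, in the middle third at 39%, in the third at the uphill end (-9.5 kcal/mol to +39.7 kcal/mol) at 51%; this step's class, at -15.3 kcal/mol, is of the middle third; for related steps textbooks know this direction, the more downhill the earlier the saddle point, as the Hammond postulate. In this step's class the bonds have come within 3 points of the class's median in eight of ten or more of the steps: so much to allow for on a next step of the class.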